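Notes to self on this pair. Drawn out, the trimethylsilyl member is `C[Si](C)(C)[c:7]1[cH:4][cH:9]o[cH:5]1.FC(F)[CH:6]=[O:2]>>C[Si](C)(C)[C:7]1=[CH:4][C@@H:9]2O[C@H:5]1[C@H:6](C(F)F)[O:2]2` and the methoxy member is `CO[c:7]1[cH:4][cH:9]o[cH:5]1.FC(F)[CH:6]=[O:2]>>CO[C:7]1=[CH:4][C@H:9]2O[C@@H:5]1[C@@H:6](C(F)F)[O:2]2`. The aldehyde partner is the same in both, with its difluoromethyl group on C6. The furan ring reacts across C5 and C9: C5-C6 forms and C9-O2 forms. In the drawn products, C5-C7 drops to a single bond, C4-C9 drops to a single bond, C6-O2 drops to a single bond, and C7-C4 rises to a double bond.

The one change is the group on C7. C7 makes no new bond of its own, but it is bonded directly to C5, so the group sits next to an atom that gains a bond. C4 stands between C7 and C9.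

The forecaster pictured a normal-demand cycloaddition with the furan supplying the filled orbital and the carbonyl the empty one. The forecaster reasoned that a methoxy group on C7 would be a strong lone-pair donor. It reasoned that this would make the furan more nucleophilic at C5, right where the bond to C6 would form. A trimethylsilyl group should be a far weaker donor, with little power to polarise the diene toward C5. The forecaster concluded that the methoxy member would have the lower barrier, and it guessed a definite size for the gap.

The level is ωB97M-V/def2-TZVP//B3LYP-D3(BJ)/def2-SVP in the gas phase, the energies are given in electronic energy and a barrier is counted from the separated molecules, unless something else is named. On the order of the two members: the blind forecast that the methoxy member would have the lower barrier holds: the barrier in electronic energy above the separated molecules at ωB97M-V/def2-TZVP//B3LYP-D3(BJ)/def2-SVP in the gas phase for the trimethylsilyl member, 16.3 kcal/mol, is higher than that for the methoxy member, 11.3 kcal/mol. The blind forecast of 5.0 kcal/mol for the gap by which the methoxy member would lie below the other, both barriers taken in electronic energy above the separated molecules at ωB97M-V/def2-TZVP//B3LYP-D3(BJ)/def2-SVP in the gas phase, came out exactly right, which counts as a hit. For the swap of the group on C7, the barrier in electronic energy above the separated molecules at ωB97M-V/def2-TZVP//B3LYP-D3(BJ)/def2-SVP in the gas phase of the trimethylsilyl member lies 5.0 kcal/mol above that of the methoxy member.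

Now the transition states, endo in both members. The charges are IAO charges and the bond orders are of Wiberg's kind, in the IAO basis, at B3LYP-D3(BJ)/def2-SVP. The bond beside the changed group is C5-C6, and the natural comparison sets it against C9-O2. At the transition state of the trimethylsilyl member, C5-C6 is further along than C9-O2, and at the transition state of the methoxy member, C5-C6 is further along than C9-O2. How evenly do the two forming bonds change? The synchronicity at the transition state of the trimethylsilyl member, 0.75, is larger than that at the transition state of the methoxy member, 0.67. The transition state is central in both members, and the two members are about the same in the mean share of their change in bond order that the two forming bonds have made, the charge on C9 and the charge on C6, all at the transition state.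

What differs among the reacting atoms? O2 is the atom that receives the new bond from C9, and the charge on O2 at the transition state of the methoxy member, -0.53 e, is more negative than that at the transition state of the trimethylsilyl member, -0.49 e. On C5, next to the changed group, the two members show a charge of 0.04 e on C5 at the transition state of the trimethylsilyl member and a charge of 0.02 e on C5 at the transition state of the methoxy member.

Where the step ends, the reaction energy in electronic energy between the separate, relaxed molecules of the two sides at ωB97M-V/def2-TZVP//B3LYP-D3(BJ)/def2-SVP in the gas phase for the methoxy member, -9.5 kcal/mol, is lower than that for the trimethylsilyl member, -5.5 kcal/mol. Last pair of barriers to keep: the barrier in electronic energy above the separated molecules at B3LYP-D3(BJ)/def2-SVP in the gas phase for the methoxy member, 8.0 kcal/mol, is lower than that for the trimethylsilyl member, 12.6 kcal/mol.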